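Notes to self, one step to go through: `Cl[C:3]1=[CH:8]C[CH:2]=[CH:9]1.FC(F)C[CH:4]=[O:7]>>FC(F)C[C@H:4]1[C@@H:8]2C[C@@H:2]([CH:9]=[C:3]2Cl)[O:7]1`.

The forecaster's first thought on seeing the structures was that a carbonyl group should make a poor partner for a diene. The step drawn here, read from left to right, is a hetero-Diels-Alder reaction of a diene with a heterodienophile. To fix the names, partner A is `Cl[C:3]1=[CH:8]C[CH:2]=[CH:9]1`, which bears C2, C3, C8 and C9, and partner B is `[O:7]=[CH:4]CC(F)F`, which bears C4 and O7.

What the drawing gives: the ring of partner A has five atoms, and C3 carries the chlorine. C8 and C2 are the two ends of the diene, and a methylene carbon links them across the ring. In partner B, C4 carries a chain that ends in two fluorines. Reading across to the product, C8-C4 and C2-O7 are the new bonds. C4-O7 drops to a single bond, C8-C3 and C9-C2 each drop to a single bond, and C3-C9 rises to a double bond.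

Back to the forecast. The forecaster reasoned that the strong, polarized pi bond of the carbonyl group would weigh on the barrier with no acid to bind the oxygen. It thought the fluorinated chain would make C4 somewhat more electrophilic and help the reaction a little. The forecaster reasoned that the chlorine on C3 would work slightly against the reaction. The forecaster inferred a barrier from these effects. For the geometry, the forecaster reasoned that C8 would attack the electrophilic carbon C4, so C8-C4 should be the shorter of the two distances. The forecaster expected C2-O7 to be the longer one, since the oxygen would be the electron-rich end of the carbonyl group. The forecaster judged that the pi bonds would be only partly disrupted, so the transition state should sit roughly midway along the path.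

Now the calculation. The saddle point is the endo one, and its reacting atoms form a ring of six atoms. It has a single imaginary frequency of 503i cm-1, and the path runs in one stage.

Start with the carbon-carbon contact. The optimised structure has a C8-C4 distance of 1.96 Å at the transition state, and the forecast of 2.05 Å for C8-C4 proved 0.09 Å too long, which counts as a hit. For comparison, the path ends at a C8-C4 distance of 1.56 Å at the product end of the path.

The oxygen contact comes next: the saddle point shows a C2-O7 distance of 2.11 Å at the transition state. The forecast of 2.25 Å for C2-O7 proved 0.14 Å too long, which counts as a hit. The product end of the path then has a C2-O7 distance of 1.46 Å at the product end of the path.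

Bond orders come next, and the bond orders are of Wiberg's kind, in the IAO basis and the charges are IAO charges, at B3LYP-D3(BJ)/def2-SVP. The two new bonds appear with a C8-C4 bond order of 0.51 at the transition state and a C2-O7 bond order of 0.31. Around the diene there are a C3-C9 bond order of 1.39, a C8-C3 bond order of 1.31 and a C9-C2 bond order of 1.44. Partner B has a C4-O7 bond order of 1.41.

How far along is the saddle point? C8-C4 has made 53% of its change in bond order, and C2-O7 has made 33% of its change in bond order. The blind forecast that the transition state would be central holds: this is a central transition state.

Charge next: partner A has given up 0.27 e of charge at the transition state, and partner B has taken up 0.27 e of charge at the transition state.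

That leaves the energies. For these, here the level is ωB97M-V/def2-TZVP//B3LYP-D3(BJ)/def2-SVP in the gas phase, energies are told in electronic energy and a barrier is measured from the separated molecules, save where something else is named. The bill has three entries: bending each partner into shape, and the contact between them. The 21.2 kcal/mol of electronic energy to distort partner A, the 16.3 kcal/mol of electronic energy to distort partner B and the electronic interaction energy of -24.4 kcal/mol between them add up to the barrier of 13.1 kcal/mol in electronic energy above the separated molecules at B3LYP-D3(BJ)/def2-SVP in the gas phase.

Across the whole step the calculation gives a reaction energy that comes to -15.3 kcal/mol between the separate, relaxed molecules of the two sides, in electronic energy at ωB97M-V/def2-TZVP//B3LYP-D3(BJ)/def2-SVP in the gas phase.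

Last comes the climb itself, with a barrier that comes to 17.0 kcal/mol above the separated molecules, in electronic energy at ωB97M-V/def2-TZVP//B3LYP-D3(BJ)/def2-SVP in the gas phase. The blind forecast of 24.0 kcal/mol for the barrier in electronic energy above the separated molecules at ωB97M-V/def2-TZVP//B3LYP-D3(BJ)/def2-SVP in the gas phase proved 7.0 kcal/mol too high.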